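`CC(C)/[CH:3]=[S+:4]/[O-:6].C/[CH:5]=[CH:1]/c1ccco1>>CC(C)[C@@H:3]1[S:4][O:6][C@@H:1](c2ccco2)[C@@H:5]1C`

`CC(C)/[CH:3]=[S+:4]/[O-:6].C/[CH:5]=[CH:1]/C>>CC(C)[C@@H:3]1[S:4][O:6][C@@H:1](C)[C@@H:5]1C`

The pair shown is made of two reactions of a single class: from left to right as drawn, a 1,3-dipolar cycloaddition of a sulfine (a thiocarbonyl oxide) to an alkene each time.

The 2-furyl member and the methyl member have the same sulfine on the left-hand side: carbon C3 carries an isopropyl group and is double-bonded to S4, which bears O6, with a plus charge drawn on S4 and a minus charge on O6. Its partner in each case is an alkene with the double bond C5-C1 and a methyl group on C5. On the right-hand side each reaction has one molecule, a ring of five atoms in the order C3, S4, O6, C1, C5, with C5 bonded to C3. Two bonds form: C3-C5 and O6-C1. C3-S4 drops to a single bond, and C5-C1 drops to a single bond. The charges on S4 and O6 are gone from the right-hand side. The changed group stands on C1: the 2-furyl member has a 2-furyl ring there, and the methyl member has a methyl group. On the left-hand side this group is on an alkene carbon. On the right-hand side it is on the ring carbon bonded to O6 and C5, so it sits directly on an atom whose bonds change.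

The four numbers rest on the structures optimised at B3LYP-D3(BJ)/def2-SVP; a difference of 1.0 kcal/mol or less is too close to call; above that, the lower reaction energy is the more negative or less positive one; the four reaction energies are electronic energies, computed for the gas phase; both reaction energies are defined alike: the difference between the separate, relaxed molecules of the two sides, with the left-hand side subtracted.

For the reaction energy at M06-2X/def2-TZVP the calculation returns -31.9 kcal/mol for the 2-furyl member and -36.7 kcal/mol for the methyl member: a difference of 4.8 kcal/mol, and the methyl member lies lower.

Taken at ωB97M-V/def2-TZVP, the reaction energy is -32.0 kcal/mol in the 2-furyl member's case and -35.7 kcal/mol in the methyl member's: a difference of 3.7 kcal/mol, and the methyl member lies lower.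

The methyl member's reaction energy less the 2-furyl member's equals the energy of an exchange on paper, in which the methyl member's reaction runs forwards and the 2-furyl member's backwards.

The 2-furyl member's reaction energy shifts by -0.1 kcal/mol between M06-2X/def2-TZVP and ωB97M-V/def2-TZVP; the methyl member's shifts by +1.0 kcal/mol; the difference was -4.8 kcal/mol and becomes -3.7 kcal/mol: a change of 1.1 kcal/mol.

In this class, where 480 pairs of 376 reactions are counted, 0.3 kcal/mol is the median size of a difference's change, 0.6 kcal/mol that of a reaction energy's shift; in eight pairs out of ten the change is 0.7 kcal/mol or less; a lower member is named at M06-2X/def2-TZVP in 354 pairs; at ωB97M-V/def2-TZVP that member stays lower in 334, gives way in none, and the call is too close in 20; that count includes this pair.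

For one more pair from the class, take the difference as it stands at M06-2X/def2-TZVP and use that value at ωB97M-V/def2-TZVP: eight pairs out of ten stay within 0.7 kcal/mol; the lower member stays the lower in 334 of 354 pairs that can be ranked; one reaction energy alone shifts by 0.6 kcal/mol in the median, at least double the 0.3 kcal/mol of a difference; whether either level is right in itself, these counts do not say.

This pair's own difference changes by 1.1 kcal/mol between the two settings, outside the rule's 0.7 kcal/mol; and the methyl member keeps the lower reaction energy from M06-2X/def2-TZVP to ωB97M-V/def2-TZVP.

How often such an estimate holds was counted on some computed cases of the class; for further cases it may hold less often.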